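Notes for later, one step, read from the drawing outward. Here is the reaction as drawn: `CC(=O)O/[CH:2]=[CH:6]/[CH2:9][SiH3:7]>>CC(=O)O[C@H:2]([CH:6]=[CH2:9])[SiH3:7]`. On the left, C2 carries the acetoxy oxygen and one hydrogen and is double-bonded to C6. C6 has one hydrogen and links on to C9, a methylene carbon, and C9 holds the silyl group through Si7, which has three hydrogens of its own. On the right, Si7 sits on C2, and C2 now holds four different groups: the acetoxy oxygen, the silyl group, the vinyl group ending in C9, and a hydrogen. The drawing gives that centre one defined configuration.

No hydrogen moves in the drawing: C2 keeps one, C6 keeps one, C9 keeps two, Si7 keeps three. The acetoxy group stays on C2 on both sides, and none of its own bonds is drawn as changing. So the carbon partner of Si7 is what differs between left and right. The bond Si7-C2 forms and the bond Si7-C9 breaks.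

The step drawn here, read from left to right, is a 1,3-silyl shift of an allylsilane.

For the rest of these notes: bond orders are Wiberg bond orders in the IAO basis. Across the three-carbon chain C2, C6, C9, the drawing also has C9-C6 rising to a double bond and C6-C2 dropping to a single bond.

Energies now: energies are given in electronic energy at B3LYP-D3(BJ)/def2-SVP in the gas phase and a barrier is counted from the minimum at the reactant end of the path, unless something else is named. Watch the two bonds at Si7, Si7-C2 and Si7-C9: once 50% of the stretch of the path in which the bonds change lies behind, the electronic energy at B3LYP-D3(BJ)/def2-SVP in the gas phase has come to 52.3 kcal/mol above the minimum at the reactant end of the path; Si7-C2 measures 2.34 Å (bond order 0.23), Si7-C9 measures 2.30 Å (0.30).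

Where does the transition state lie? The transition state lies at 53% of the stretch of the path in which the bonds change. How far have the bond changes come at that point? Judged by how far the bond changes have come at the transition state, 51% on average (under 40% early, over 60% late), the transition state is central; the per cent of the stretch says where it lies on the way, which is another measure. How high is the climb to it? Its height comes out as a 52.5 kcal/mol barrier at B3LYP-D3(BJ)/def2-SVP in the gas phase, in electronic energy, above the minimum at the reactant end of the path. Beside it stands a 50.7 kcal/mol barrier at ωB97M-V/def2-TZVP//B3LYP-D3(BJ)/def2-SVP in the gas phase, in electronic energy, above the minimum at the reactant end of the path.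

Along the path the bonds change in one stage.

Same two bonds at Si7 again, Si7-C2 and Si7-C9: once 97% of the stretch of the path in which the bonds change lies behind, the electronic energy at B3LYP-D3(BJ)/def2-SVP in the gas phase has come to 25.3 kcal/mol above the minimum at the reactant end of the path; Si7-C2 measures 1.97 Å (bond order 0.79), Si7-C9 measures 2.72 Å (0.05). At 97% of that stretch the path is not yet at its end: the energy there lies 22.5 kcal/mol above the minimum at the product end of the path. For the step, the calculation gives a 2.8 kcal/mol reaction energy at B3LYP-D3(BJ)/def2-SVP in the gas phase, in electronic energy, between the minima at the two ends of the path.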